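Question: for the step `O=[C:6]1[C@@H:8]2C[C@@H](c3ccsc3)[C@@H:2]([CH:1]=[CH:3]2)[O:7]1>>O=[C:6]=[O:7].c1cc([C@@H]2C[CH:8]=[CH:3][CH:1]=[CH:2]2)cs1`, how high is the barrier, how long are the two breaking bonds at the transition state, and how far has the step come there?

At the sight of these structures the forecaster judged that the driving force would be large. It reasoned that a very stable triatomic molecule would leave and that a conjugated diene would form. The forecaster concluded that the step should be strongly exothermic. It expected the transition state to lie roughly at the midpoint of the path.

The drawing gives the framework for the next part of that reasoning. The carbocycle of the reactant has six ring atoms, and a two-atom lactone bridge spans it. C6 and O7 make up the bridge: C6 is bonded to C8, O7 is bonded to C2, and C1 and C3 carry the double bond of the ring. Two bonds break, C8-C6 and C2-O7. In the drawn products C1-C3 drops to a single bond, C8-C3 and C1-C2 each rise to a double bond, and O7-C6 rises to a double bond in the carbon dioxide. C8 is bonded to C3 and C2 is bonded to C1, so both breaking bonds stand next to the ring double bond.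

The forecaster reasoned that any partial charge or radical character at either end would be delocalized. It judged that neither bond would have an overwhelming advantage. Still, the forecaster expected the carbon-oxygen bond to stretch more than the carbon-carbon bond. It argued that the carbon-oxygen bond was the weaker and more polar of the two, and that oxygen would comfortably carry the developing negative character. The forecaster assumed that the carbon-oxygen bond would be the longer of the two at the transition state. For the height of the climb, the forecaster reasoned that a thermal loss of carbon dioxide from a bicyclic lactone should proceed on moderate heating, and it expected a barrier to match.

As drawn, from left to right, this step is a retro-Diels-Alder loss of carbon dioxide from the bicyclic adduct of a 2-pyrone and an alkene.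

Now the calculation, taken one quantity at a time. One convention covers the energies that come next: unless something else is named, an energy here is an electronic energy at ωB97M-V/def2-TZVP on geometries from B3LYP-D3(BJ)/def2-SVP in the gas phase and a barrier is counted from the minimum at the reactant end of the path. The step as a whole comes to a reaction energy of -4.4 kcal/mol in electronic energy between the minima at the two ends of the path at ωB97M-V/def2-TZVP//B3LYP-D3(BJ)/def2-SVP in the gas phase. At this level, and between these minima, the step is less exothermic than the forecaster expected. The climb to the transition state comes out as a 38.6 kcal/mol barrier in electronic energy above the minimum at the reactant end of the path at ωB97M-V/def2-TZVP//B3LYP-D3(BJ)/def2-SVP in the gas phase. The blind forecast of 33.0 kcal/mol for the barrier in electronic energy above the minimum at the reactant end of the path at ωB97M-V/def2-TZVP//B3LYP-D3(BJ)/def2-SVP in the gas phase was 5.6 kcal/mol too low.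

The geometry comes next, and the carbon-carbon bond is the one to open with. The optimised reactant has a C8-C6 distance of 1.53 Å at the reactant end of the path, and the optimised saddle point has a C8-C6 distance of 1.78 Å at the transition state. The forecast of 2.15 Å for C8-C6 was 0.37 Å too long.

The carbon-oxygen bond is the other one to measure. Here the calculation has a C2-O7 distance of 1.45 Å at the reactant end of the path, and then a C2-O7 distance of 2.21 Å at the transition state. The forecast of 2.25 Å for C2-O7 was 0.04 Å too long, which counts as a hit.

The bonding needs a definition of its own: the charges are IAO charges and the bond orders are of Wiberg's kind, in the IAO basis, at B3LYP-D3(BJ)/def2-SVP. The ring bonds at the saddle point show a bond order of 1.27 for C8-C3 at the transition state, a bond order of 1.44 for C1-C2 and a bond order of 1.44 for C3-C1. The carbon dioxide unit in the making has a bond order of 1.51 for O7-C6. For the two breaking bonds, the bond order of C8-C6 at the transition state, 0.60, is larger than that of C2-O7, 0.26.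

How far has each breaking bond come at the transition state? C8-C6 stands at 36% of its change in bond order at the transition state, and C2-O7 stands at 72% of its change in bond order. Along the path itself, along the path C2-O7 changes before C8-C6, and the path has a single stage. The two breaking bonds have made 54% of their change in bond order on average at the transition state. The blind forecast that the transition state would be central holds: the transition state is central.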